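`c12[C@H](S[C@H](C([NH:7][c:6]1[n:3](-[c:9]1[c:1]([CH3:8])ccc[cH:2]1)[n:5]c2CC)=O)C)c1ccc(cc1)Oc1ccccc1`

A: Take the groups on either side of N3-C9, in this molecule with its fused seven-membered ring: `c12[C@H](S[C@H](C([NH:7][c:6]1[n:3](-[c:9]1[c:1]([CH3:8])ccc[cH:2]1)[n:5]c2CC)=O)C)c1ccc(cc1)Oc1ccccc1`

B: Around N3-C9, N5 is bare, C6 belongs to a fused ring, C2 bears a hydrogen and C1 bears a methyl group.

A: What does the aryl ring do here?

B: What happens here is a biaryl-type turn through the plane.

A: Which atoms meet on the way?

B: Going through the plane brings C6 past C2 and N5 past C1.

A: Where do the figures come from?

B: Both energies and geometries stem from a neural network potential named OrbMol v2.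

A: A forecast came first, from the drawing and the motion alone.

B: The forecaster reasoned that this passage was the easier of the two flat arrangements, as the bulky methyl group on C1 went by the bare N5 and the small H2 went by the substituted side. The methyl hydrogens, H8 among them, met only the lone pair of N5, a contact judged mildly repulsive. The harder contact was placed between H2 and the amide group on C6, where the seven-membered ring held H7 pointing outward at the aryl ring. Some of that strain was thought to ease as the amide nitrogen pyramidalised, the angles at N3 and C9 splayed and the aryl ring bent. Conjugation across N3-C9 was credited with only a small offset, which led the forecaster to a moderate barrier, well below that of a doubly hindered biaryl. At the start, the methyl and amide groups seemed certain to push the rings far from coplanar, while a little conjugation and a weak contact between H7 and the aryl face held them short of perpendicular.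

A: On what scale do the energies stand?

B: Gas-phase electronic energy is meant, measured from the first minimum.

A: The turn takes a climb of 7.7 kcal/mol to the saddle point.

B: The path was traced from one starting conformer.

A: Where does the path finish?

B: The end lies at 0.3 kcal/mol against the start, which counts as level.

A: What stands behind those energies?

B: The potential aims to copy ωB97M-V with def2-TZVPD.

A: How did the forecast do?

B: On the barrier the forecaster gave 9.0 kcal/mol, which is 1.3 kcal/mol too high.

A: How do the rings sit along the way?

B: The angle between the two ring planes reads 3° in the transition state, against about 65° at the start and about 60° at the end.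

A: And the forecast's angle?

B: For the twist at the start the guess stood at 70°, about 5° too wide.

A: The torsion C6-N3-C9-C1 is 177° at the saddle point.

B: Which contacts tighten?

A: On the edge where C6 faces C2, the closest contact at the transition state is H7···H2 at 2.06 Å.

B: Where N5 passes C1, N5···H8 closes to 2.50 Å at the saddle.

A: What of the bond itself and the angle beside it?

B: N3-C9 measures 1.43 Å at the transition state, against 1.43 Å at the start and 1.42 Å at the end.

A: The angle N3-C9-C1 reads 122° at the saddle, against 120° at the start and 120° at the end.

B: Was the other passage run as well?

A: The passage with C6 facing C1 was not computed.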